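Notes to self on the ethyl shift in `C/[C:3](=[N:6]/[C:2](O)=[CH2:7])[CH2:5]C`, which gives `C[C-:3]=[N+:6]=[C:2](O)[CH2:7][CH2:5]C`.

Start with who sits where. C3 is the imine carbon: it carries a methyl group, the double bond to N6, and the ethyl group through C5. N6 is singly bonded to C2. C2 carries a hydroxyl group and the double bond to the terminal methylene C7. The reacting chain runs C3, N6, C2, C7, and C5 hangs on one end of it.

What has to happen as drawn: C5-C3 breaks and C5-C7 forms, which moves the ethyl group from one end of the chain to the other. C2-C7 drops to a single bond and C2-N6 rises to a double bond. In the product C7 is a saturated methylene inside a propyl chain, C3 is drawn with a negative charge and N6 with a positive one. The reactant has no formal charges at all.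

Now the expectation from the structures alone. The forecaster reasoned that going from a neutral molecule to a charge-separated one should cost a lot of energy. The forecaster inferred that the transition state should therefore be late. The forecaster argued that an alkyl carbon has no lone pair to help it bridge two carbons, so C5 would be poorly bonded while it crosses. The forecaster thought that the methyl on C3 and the hydroxyl on C2 could not make up for that cost, so the barrier was expected to be very high. It reasoned that C5-C3 would have to give way before C5 could reach C7, so the breaking was expected to run ahead of the making. The forecaster pictured a single passage all the same, with no intermediate expected.

Conventions, once: the level is B3LYP-D3(BJ)/def2-SVP in the gas phase and the energies are given in electronic energy, unless something else is named; a barrier is counted from the minimum at the reactant end of the path. Also, by bond order is meant the Wiberg bond order in the IAO basis.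

Walking the path from the reactant end, I check where C5 stands relative to its two partners. 27% into the stretch of the path in which the bonds change, the electronic energy at B3LYP-D3(BJ)/def2-SVP in the gas phase stands at 64.5 kcal/mol above the minimum at the reactant end of the path; C5-C7 is 2.45 Å long (bond order 0.08), C5-C3 is 2.09 Å long (0.77).

Next thing to look at is the top of the profile, again with both distances from C5 side by side. 58% into that stretch the energy stands at 86.0 kcal/mol; C5-C7 is 2.13 Å long (bond order 0.49), C5-C3 is 2.34 Å long (0.39).

The height of this step comes out as a barrier of 86.0 kcal/mol in electronic energy above the minimum at the reactant end of the path at B3LYP-D3(BJ)/def2-SVP in the gas phase. A single-point check on the same geometries yields a barrier of 91.7 kcal/mol in electronic energy above the minimum at the reactant end of the path at ωB97M-V/def2-TZVP//B3LYP-D3(BJ)/def2-SVP in the gas phase.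

Against the calculated height, the blind forecast of 58.0 kcal/mol for the barrier in electronic energy above the minimum at the reactant end of the path at B3LYP-D3(BJ)/def2-SVP in the gas phase lies 28.0 kcal/mol under the calculated value.

Where on the path does the saddle point sit? The blind forecast that the transition state would be late does not hold: judged by how far the bond changes have come, the transition state is central.

As for the sequence of the two bonds at C5, the forecast that C5-C3 would change before C5-C7 along the path has the numbers leaning its way: they put C5-C3 ahead, though not by enough on every measure for a firm call.

Shape of the profile: the forecast that the path would run in one stage holds: the path runs in one stage.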